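Start with the drawing: `C[C:6](=[S:1])[O:7][c:3]1ccc(-c2cccc(C#N)c2)cc1>>C[C:6]([S:1][c:3]1ccc(-c2cccc(C#N)c2)cc1)=[O:7]`. On the left, C6 carries a methyl group, is double-bonded to S1 and single-bonded to O7, and O7 is bonded to C3, a carbon of a benzene ring. Para to C3, that ring bears a second benzene ring, and the second ring has a cyano group meta to the link between the two rings. On the right, S1 is bonded to C3, while C6 still carries its methyl group and is double-bonded to O7. Reading across, C3-O7 breaks and C3-S1 forms. C6-S1 drops to a single bond and O7-C6 rises to a double bond. The second ring and the cyano group are drawn alike on both sides.

As drawn, from left to right, this step is a 1,3 shift of an aryl group from oxygen to sulfur in O-aryl thiono compounds.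

Geometry comes first: the saddle point and the minima on both sides were optimised at B3LYP-D3(BJ)/def2-SVP in the gas phase, and every other level here is a single point on those geometries. Open questions for myself: how high is the saddle point above the reactant at the optimisation level, and what is the energy change over the whole step? What does each single-point level give for those two quantities, and how far does its barrier lie from the first value?

A convention for these notes: unless something else is named, barriers are counted from the reactant at its lowest located minimum and given in electronic energy, in the gas phase, at B3LYP-D3(BJ)/def2-SVP. The calculation gives a 41.1 kcal/mol barrier at B3LYP-D3(BJ)/def2-SVP in the gas phase, in electronic energy, above the reactant at its lowest located minimum. The step as a whole comes with a reaction energy of -11.2 kcal/mol at B3LYP-D3(BJ)/def2-SVP in the gas phase, in electronic energy, between the reactant and the product, each at its lowest located minimum.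

Now the order of the other levels. I take PBE0-D3(BJ)/def2-SVP and then ωB97X-D/def2-SVP, which both use the basis set of the optimisation level, and I leave M06-2X/def2-TZVP, with its own basis set, for the end.

The first of these yields a 41.8 kcal/mol barrier at PBE0-D3(BJ)/def2-SVP//B3LYP-D3(BJ)/def2-SVP in the gas phase, in electronic energy, above the reactant at its lowest located minimum. Over the whole step it yields a reaction energy of -11.3 kcal/mol at PBE0-D3(BJ)/def2-SVP//B3LYP-D3(BJ)/def2-SVP in the gas phase, in electronic energy, between the reactant and the product, each at its lowest located minimum. How far is that barrier from the first value? Set against B3LYP-D3(BJ)/def2-SVP, PBE0-D3(BJ)/def2-SVP//B3LYP-D3(BJ)/def2-SVP moves the barrier, counted from the reactant at its lowest located minimum, by 0.7 kcal/mol: the two values count as about the same; both barriers are in electronic energy in the gas phase.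

Next level, same two questions. Here the computed answer is a 45.4 kcal/mol barrier at ωB97X-D/def2-SVP//B3LYP-D3(BJ)/def2-SVP in the gas phase, in electronic energy, above the reactant at its lowest located minimum. The step as a whole comes with a reaction energy of -10.5 kcal/mol at ωB97X-D/def2-SVP//B3LYP-D3(BJ)/def2-SVP in the gas phase, in electronic energy, between the reactant and the product, each at its lowest located minimum. And the distance from the first value? Set against B3LYP-D3(BJ)/def2-SVP, ωB97X-D/def2-SVP//B3LYP-D3(BJ)/def2-SVP raises the barrier, counted from the reactant at its lowest located minimum, by 4.3 kcal/mol; both barriers are in electronic energy in the gas phase.

That leaves the level with the other basis set. Its single point on the saddle point and the minima comes to a 45.8 kcal/mol barrier at M06-2X/def2-TZVP//B3LYP-D3(BJ)/def2-SVP in the gas phase, in electronic energy, above the reactant at its lowest located minimum. For the whole step the single points yield a reaction energy of -11.0 kcal/mol at M06-2X/def2-TZVP//B3LYP-D3(BJ)/def2-SVP in the gas phase, in electronic energy, between the reactant and the product, each at its lowest located minimum. One question remains open, the distance of this barrier from the first value. Set against B3LYP-D3(BJ)/def2-SVP, M06-2X/def2-TZVP//B3LYP-D3(BJ)/def2-SVP raises the barrier, counted from the reactant at its lowest located minimum, by 4.7 kcal/mol; both barriers are in electronic energy in the gas phase.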